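The bonds to be made and broken sit in `C[CH2:4][N:6](N)[CH:5]=O>>C/[CH:4]=[N:6]\N.O=[CH2:5]`: C5-H4 has to form, C4-H4 has to break, N6-C5 has to break, and C4-N6 rises to a double bond. The steps of its class are taken from two public data sets and computed anew: those in which the same pattern of bonds between the same elements forms, breaks and changes in order. Now the reactant, atom by atom. It is one neutral molecule, a formamide. Its nitrogen N6 bears three groups: the formyl carbon C5, the ethyl group through its methylene carbon C4, and an unlabelled amino group. C4 carries the methyl group of the ethyl chain, H4 and one further hydrogen. C5 carries the carbonyl oxygen and its own hydrogen. Note to self: the amino nitrogen, the methyl carbon and the oxygen are spectators here. The bond from N6 to the amino nitrogen is drawn single on both sides, and the carbonyl stays drawn as a double bond. No atom carries a formal charge on either side of the arrow. H4 is the hydrogen that travels: it starts on C4 and ends on C5, two carbons that are both attached to N6, so the shift runs between the two neighbours of one nitrogen. At the saddle point the reacting atoms C4, H4, C5 and N6 form a ring of four atoms. One molecule goes in and two come out. Formaldehyde is the product that holds C5, which now bears the former H4, its own hydrogen and the oxygen. The other product is the hydrazone of acetaldehyde, with its new double bond between C4 and N6; C4 now bears the methyl group and one hydrogen, and N6 the amino group. Geometries from B3LYP-D3(BJ)/def2-SVP; on them electronic energies in the gas phase, barriers from the minimum at the reactant end of the path. -0.1 kcal/mol: by so much this step's barrier moves from M06-2X/def2-TZVP, 82.1 kcal/mol, to ωB97M-V/def2-TZVP, 82.0 kcal/mol. The class's own record, 86 steps computed alike: a median move of -1.1 kcal/mol, eight of ten from -2.0 kcal/mol to -0.3 kcal/mol: this step lies over the upper end of that span. A next step of this class computed alike: its barrier at M06-2X/def2-TZVP plus the class's median, give or take 0.9 kcal/mol, is what to expect at ωB97M-V/def2-TZVP: it held in eight of ten or more of these steps. This step's own sum, 81.0 kcal/mol, misses its barrier at ωB97M-V/def2-TZVP by 1.0 kcal/mol: more than the allowance; taken as it is, the barrier at M06-2X/def2-TZVP misses that at ωB97M-V/def2-TZVP by 0.1 kcal/mol; this step is one of the 86 steps counted.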